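On seeing the structures, the forecaster thought of an allyl group passing from boron to the carbonyl carbon of an aldehyde through a closed ring of reacting atoms. The whole change is `CO[B:6](OC)[CH2:8][CH:3]=[CH2:4].C=C[CH:5]=[O:2]>>C=C[C@@H:5]([CH2:4][CH:3]=[CH2:8])[O:2][B:6](OC)OC`. As drawn, the boron atom B6 carries two methoxy groups and the methylene carbon C8, which is joined to C3, and C3 is doubly bonded to the terminal carbon C4. The aldehyde has a vinyl group on its carbonyl carbon C5, which is doubly bonded to O2. To name the two molecules, partner A is `[CH2:4]=[CH:3][CH2:8][B:6](OC)OC`, which bears C3, C4, B6 and C8, and partner B is `C=C[CH:5]=[O:2]`, which bears O2 and C5.

The forecaster reasoned that the two methoxy groups would feed electron density into the empty orbital on boron and would weaken its pull on the carbonyl oxygen. It reasoned that this should make the climb from the complex of the two molecules harder than for a boron atom bearing only alkyl groups, though still thermally accessible. The vinyl group on the aldehyde was thought to change the climb only slightly. The forecaster argued that the reaction should release much energy, since a boron-oxygen bond would replace a weaker boron-carbon bond and a carbon-carbon single bond would replace a pi bond. The forecaster inferred from this driving force that the transition state should be early, with the new carbon-carbon contact still long. It reasoned that the contact between oxygen and boron should develop sooner, so that this distance should be the shorter of the two forming ones.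

The drawn structures fix what must happen. C4-C5 forms, B6-O2 forms and C8-B6 breaks. C3-C8 rises to a double bond, C4-C3 drops to a single bond, and O2-C5 drops to a single bond. At the saddle point the reacting atoms form a ring of six atoms with a chair shape, and the path has a single stage.

Geometry comes next, beginning with the carbon-carbon contact. The optimised saddle point has a C4-C5 distance of 2.26 Å at the transition state, against a C4-C5 distance of 1.55 Å at the product end of the path. The blind forecast of 2.20 Å for C4-C5 at the transition state came out 0.06 Å too short, which counts as a hit. The other forming contact joins the carbonyl oxygen to boron, and here the structure shows a B6-O2 distance of 1.55 Å, to be set beside a B6-O2 distance of 1.37 Å at the product end of the path. For this distance, the blind forecast of 1.80 Å for B6-O2 at the transition state came out 0.25 Å too long. The bond that is given up stands at a C8-B6 distance of 1.75 Å, starting from a C8-B6 distance of 1.59 Å at the reactant end of the path. The vibration that carries the system over the saddle point has a single imaginary frequency of 274i cm-1, and of the stretching of the three forming and breaking bonds in the imaginary mode, C4-C5 makes up 80%.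

How far each bond has come is a question of bond orders, and the charges are IAO charges and the bond orders are of Wiberg's kind, in the IAO basis, at B3LYP-D3(BJ)/def2-SVP. In the calculation, B6-O2 has made 61% of its change in bond order at the transition state, while C4-C5 has made 32% of its change in bond order. For the bond from boron to the methylene carbon, C8-B6 has made 31% of its change in bond order. Across the set, on average the three forming and breaking bonds stand at 41% of their change in bond order. Regarding the place of the saddle point between the two ends of the path: the blind forecast that the transition state would be early does not hold: the transition state is central.

The energies remain. As a convention, what follows is electronic energy at ωB97M-V/def2-TZVP on geometries from B3LYP-D3(BJ)/def2-SVP in the gas phase wherever nothing else is named, with each barrier counted from the complex of the two partners. The two ends of the path are separated by a -34.2 kcal/mol reaction energy in electronic energy between the minima at the two ends of the path at ωB97M-V/def2-TZVP//B3LYP-D3(BJ)/def2-SVP in the gas phase. The cost of bringing the two molecules into the shapes that they have in the chair is split between them, and the 39.8 kcal/mol of electronic energy to distort partner A, the 8.9 kcal/mol of electronic energy to distort partner B and the electronic interaction energy of -49.2 kcal/mol between them add up to the barrier of -0.5 kcal/mol in electronic energy above the separated molecules at B3LYP-D3(BJ)/def2-SVP in the gas phase. The climb over the chair is a barrier in electronic energy above the complex of the two partners at ωB97M-V/def2-TZVP//B3LYP-D3(BJ)/def2-SVP in the gas phase that comes to 12.8 kcal/mol. The blind forecast of 16.0 kcal/mol for the barrier in electronic energy above the complex of the two partners at ωB97M-V/def2-TZVP//B3LYP-D3(BJ)/def2-SVP in the gas phase came out 3.2 kcal/mol too high.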